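Which bonds have to be made and broken in `O=C1CC[N+:9](=[CH2:2])[N-:7]1.CC(=O)O[CH:3]=[CH2:6]>>CC(=O)O[C@H:3]1[CH2:2][N:9]2CCC(=O)[N:7]2[CH2:6]1`, and what barrier does the step have?

As drawn, from left to right, this step is a 1,3-dipolar cycloaddition of an azomethine imine to an alkene.

C2-C3 and N7-C6 are the two bonds that form. C2-N9 drops to a single bond, and C3-C6 drops to a single bond. The azomethine imine `[CH2:2]=[N+:9]1CCC(=O)[N-:7]1` is a five-membered ring of N7, N9, two methylene carbons and a carbonyl carbon. N7 carries the negative formal charge and is bonded to the carbonyl carbon. N9 carries the positive formal charge and holds C2, a methylene carbon outside the ring, by a double bond. The alkene `[CH2:6]=[CH:3]OC(C)=O` is vinyl acetate: C3 bears one hydrogen and, through oxygen, the acetoxy group, and C6 is the terminal methylene carbon. In the product `CC(=O)O[C@H:3]1[CH2:2][N:9]2CCC(=O)[N:7]2[CH2:6]1`, a new five-membered ring of C2, C3, C6, N7 and N9 shares the two nitrogens with the original ring. Both nitrogens are uncharged, each with three neighbours. C3 is now a saturated ring carbon bearing the acetoxy group, between the methylene carbons C2 and C6.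

Both barriers are electronic energies in the gas phase, counted from the separated molecules, on geometries from B3LYP-D3(BJ)/def2-SVP. -1.2 kcal/mol: by so much this step's barrier moves from M06-2X/def2-TZVP, 11.6 kcal/mol, to ωB97M-V/def2-TZVP, 10.4 kcal/mol. The median move among 339 steps of its class computed alike is -0.7 kcal/mol; eight of ten moves range from -1.2 kcal/mol to -0.1 kcal/mol: this step lies at the lower edge of that span. What carries over to a next step computed alike is the barrier at M06-2X/def2-TZVP plus the class's median, with an allowance of 0.6 kcal/mol, as an estimate of the barrier at ωB97M-V/def2-TZVP: no fewer than eight of ten counted steps lay within the allowance. Left as it stands, this step's 11.6 kcal/mol at M06-2X/def2-TZVP lies 1.2 kcal/mol from its barrier at ωB97M-V/def2-TZVP; the sum with the median is 10.9 kcal/mol, 0.5 kcal/mol the distance left: within the allowance. This step belongs to the 339 steps counted.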